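Begin with what the drawings settle. Both reactants, `[O:8]=[C:6]([SiH3:1])c1ccccc1` and `CC(C)(C)[C:6](=[O:8])[SiH3:1]`, have a carbonyl group whose carbon, C6, bears a silyl group, and they differ in the third group on C6: a phenyl ring in the first, a tert-butyl group in the second. That group stands directly on a reacting atom, the one that gives up its bond to silicon. The step itself can be drawn as well: `c1ccc([C:6](=[O:8])[SiH3:1])cc1>>c1ccc([C:6][O:8][SiH3:1])cc1`. Si1-O8 forms, Si1-C6 breaks, and C6-O8 drops to a single bond. In the product `[SiH3:1][O:8][C:6]c1ccccc1`, C6 is left with two neighbours.

What could a reader of these drawings say in advance? The forecaster reasoned that the step would be a bridged shift of silicon ending in a carbene at C6. It reasoned that the phenyl ring could delocalize into the empty orbital of that carbon. It expected the tert-butyl group to lack a pi system that could share the burden at C6. It thought that conjugation of the ring with the carbonyl in the reactant would partly cancel the gain. The forecaster expected the phenyl member to have the lower barrier, and it guessed a definite gap between the two.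

The level is ωB97M-V/def2-TZVP//B3LYP-D3(BJ)/def2-SVP in the gas phase and the energies are given in electronic energy, unless something else is named; a barrier is counted from the reactant at its lowest located minimum. The blind forecast that the phenyl member would have the lower barrier holds: the barrier in electronic energy above the reactant at its lowest located minimum at ωB97M-V/def2-TZVP//B3LYP-D3(BJ)/def2-SVP in the gas phase for the phenyl member, 28.3 kcal/mol, is lower than that for the tert-butyl member, 30.2 kcal/mol. As for the size of the difference, the blind forecast of 3.0 kcal/mol for the gap by which the phenyl member would lie below the other, both barriers taken in electronic energy above the reactant at its lowest located minimum at ωB97M-V/def2-TZVP//B3LYP-D3(BJ)/def2-SVP in the gas phase, came out 1.1 kcal/mol too large, which counts as a hit. Across the pair, the barrier in electronic energy above the reactant at its lowest located minimum at ωB97M-V/def2-TZVP//B3LYP-D3(BJ)/def2-SVP in the gas phase of the phenyl member lies 1.9 kcal/mol below that of the tert-butyl member.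

A barrier is one number, and it leaves open how the atoms stand at each saddle point. Charges will be needed there, and their meaning has to be fixed: the charges are IAO charges and the bond orders are of Wiberg's kind, in the IAO basis, at B3LYP-D3(BJ)/def2-SVP.

The varied group stands on C6. The bond to ask about next is Si1-C6, the one that C6 gives up. How long is it at each saddle point? Si1-C6 at the transition state of the phenyl member, 2.06 Å, is shorter than that bond at the transition state of the tert-butyl member, 2.10 Å. Then the other bond at silicon: does Si1-O8 tell the two members apart, and do the charges on Si1 and O8? The two members are about the same in the Si1-O8 distance, the charge on Si1 and the charge on O8, all at the transition state.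

Next comes C6 itself, the atom that bears the change. What charge sits there? The charge on C6 at the transition state of the tert-butyl member, 0.05 e, is more positive than that at the transition state of the phenyl member, 0.02 e.

Where on the path does each saddle point stand? The transition state of the phenyl member is central, while the transition state of the tert-butyl member is late. And where does each step end? The reaction energy in electronic energy between the separate, relaxed molecules of the two sides at ωB97M-V/def2-TZVP//B3LYP-D3(BJ)/def2-SVP in the gas phase for the phenyl member, 26.3 kcal/mol, is lower than that for the tert-butyl member, 28.9 kcal/mol.

A sceptic also asks what the same two saddle points give at the level used for the geometries. The barrier in electronic energy above the reactant at its lowest located minimum at B3LYP-D3(BJ)/def2-SVP in the gas phase for the tert-butyl member, 37.7 kcal/mol, is higher than that for the phenyl member, 35.0 kcal/mol.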